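`C[C@H:5]1[N:9]=[N:4][CH2:7][CH:6]=[C:2]1F`

Bonds to settle, C5-N9 and C7-N4, in this retro-cycloaddition step: `C[C@H:5]1[N:9]=[N:4][CH2:7][CH:6]=[C:2]1F>>C/[CH:5]=[C:2](\F)[CH:6]=[CH2:7].[N:9]#[N:4]`. The reactant is a six-membered ring holding two neighbouring nitrogens joined by a double bond, with one carbon-carbon double bond across the ring from them. C5 is the stereocentre: it carries a methyl group and a hydrogen and is bonded to N9 and C2. C7, bonded to N4, is a methylene. C2 carries the fluorine and is double-bonded to C6, which carries a hydrogen and links to C7. No bond forms between atoms that start apart. C5-N9 and C7-N4 break, the ring opens, and N4-N9 goes from a double to a triple bond as dinitrogen leaves. C5-C2 rises to a double bond, C6-C7 rises to a double bond, and C2-C6 drops to a single bond. The organic product is an open-chain diene, with C7 as its terminal methylene and the new C5-C2 double bond bearing the methyl group and the fluorine.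

Of this reaction's class 48 reactions are computed by us and summarised on a card (the numbers of one class's reactions, counted together); each is, as drawn, a retro-Diels-Alder loss of dinitrogen from a 3,6-dihydropyridazine to a diene; all of them start from a 3,6-dihydropyridazine with groups beside nitrogen and on the double bond; where a reaction has more than one path, the card counts the one that forms the new stereogenic double bond in the (Z) form. The level is ωB97M-V/def2-TZVP//B3LYP-D3(BJ)/def2-SVP in the gas phase, the energies are electronic, and a barrier counts from the minimum at the reactant end of the path. The card's median barrier is 14.0 kcal/mol, and eight of ten of its barriers lie between 11.0 kcal/mol and 16.7 kcal/mol. The card checks itself: one member is left out and estimated by the median of the rest, and so each in turn; the mean miss is 2.1 kcal/mol, and 40% of the members are met within two kcal/mol. Estimated from the other members alone, this reaction's barrier is 14.0 kcal/mol. This reaction's calculated barrier is 11.3 kcal/mol. The range of eight in ten of the card's barriers has this one inside it. At 2.7 kcal/mol too high, the estimate's miss is larger than the card's mean error of 2.1 kcal/mol. The two breaking bonds go by length on the card: the shorter of each reaction with the shorter ones, the longer with the longer; at the saddle point, for the shorter breaking bond (C7-N4 here) eight of ten of the card's reactions have 1.71 Å to 1.84 Å, the card estimates 1.80 Å, and the calculation gives 1.77 Å; for the longer breaking bond (C5-N9 here) eight of ten of the card's reactions have 1.85 Å to 1.97 Å, the card estimates 1.88 Å, and the calculation gives 1.88 Å.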